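How much does one group on a carbonyl carbon matter when a silicon atom moves from carbon to oxygen? The cyclopropyl member reacts as `C[Si:8](C)(C)[CH2:5][C:1](C1CC1)=[O:7]>>C[Si:8](C)(C)[O:7][C:1](C1CC1)=[CH2:5]`. The Si8-C5 bond breaks, the Si8-O7 bond forms, C5-C1 rises to a double bond, and C1-O7 drops to a single bond. The methoxymethyl member, `COC[C:1](=[O:7])[CH2:5][Si:8](C)(C)C`, undergoes this same reorganisation. The two reactants differ only in the group on C1. In one it is a three-membered carbon ring, joined through one ring atom. In the other it is a methylene carrying a methoxy group.

C1 neither makes nor breaks a bond, yet it is bonded directly to C5 and to O7, and both of those bonds change order. Si8 is bonded to neither C1 nor the varied group. What does the change on C1 do to the barrier? How far has each bond at silicon come at the saddle point? Where does each step end?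

Unless something else is named, an energy here is an electronic energy at ωB97M-V/def2-TZVP on geometries from B3LYP-D3(BJ)/def2-SVP in the gas phase, and a barrier is counted from the reactant at its lowest located minimum. Across the pair, from the cyclopropyl member to the methoxymethyl member the barrier in electronic energy above the reactant at its lowest located minimum at ωB97M-V/def2-TZVP//B3LYP-D3(BJ)/def2-SVP in the gas phase goes up by 1.2 kcal/mol, from 30.6 kcal/mol to 31.8 kcal/mol.

Now the saddle points. C5 and O7, the neighbours of C1, each hold one of the two bonds at silicon, and these are the bonds to examine. Charges are IAO charges and bond orders are Wiberg bond orders in the IAO basis, at B3LYP-D3(BJ)/def2-SVP. Along the reaction path, the transition state is central in both members. Within the cyclopropyl member, the breaking and forming bonds can be set against each other: Si8-C5 and Si8-O7 are about equally far along at the transition state of the cyclopropyl member. Placing the members side by side at this point, the two members are about the same in the Si8-O7 distance, the Si8-C5 distance, the charge on Si8, the charge on C5 and the charge on O7, all at the transition state.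

The end of the step comes next. In both products Si8 is bonded to O7, and C5 is the methylene end of a double bond to C1. For these two outcomes, the reaction energy in electronic energy between the separate, relaxed molecules of the two sides at ωB97M-V/def2-TZVP//B3LYP-D3(BJ)/def2-SVP in the gas phase for the methoxymethyl member, -9.5 kcal/mol, is lower than that for the cyclopropyl member, -7.4 kcal/mol. A second pair of energies closes the comparison, and there the barrier in electronic energy above the reactant at its lowest located minimum at B3LYP-D3(BJ)/def2-SVP in the gas phase for the cyclopropyl member, 34.1 kcal/mol, is lower than that for the methoxymethyl member, 35.8 kcal/mol.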